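In `[CH2:8]=[S+:7][O-:1].C[C:6]#[C:3]c1ccc([N+](=O)[O-])cc1>>C[C:6]1=[C:3](c2ccc([N+](=O)[O-])cc2)[O:1][S:7][CH2:8]1`, two bonds have to be made: C8-C6 and O1-C3. C8 is the methylene end of the small molecule and O1 is its oxygen; C6 is the alkyne carbon carrying the methyl group, and C3 is the one carrying the nitrophenyl ring. C8-S7 drops to a single bond, while C6-C3 is drawn triple on the left and double on the right. S7 stays bonded to both C8 and O1, so the product is a five-membered ring of C6, C3, O1, S7 and C8. The plus on S7 and the minus on O1 are gone on the right.

The step drawn here, read from left to right, is a 1,3-dipolar cycloaddition of a sulfine (a thiocarbonyl oxide) to an alkyne.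

Anyone planning this step has plain questions. How high is the barrier, how much energy comes out overall, and how much do those numbers differ from one level to the next? The saddle point, where the reacting atoms form a ring of five atoms, and the minima on both sides were optimised at B3LYP-D3(BJ)/def2-SVP. Each other level here is a single point on those geometries.

The level is B3LYP-D3(BJ)/def2-SVP in the gas phase and the energies are given in electronic energy, unless something else is named; a barrier is counted from the separated molecules. Getting over the saddle point takes a 12.0 kcal/mol barrier in electronic energy above the separated molecules at B3LYP-D3(BJ)/def2-SVP in the gas phase. The step as a whole has a reaction energy in electronic energy between the separate, relaxed molecules of the two sides at B3LYP-D3(BJ)/def2-SVP in the gas phase that comes to -61.0 kcal/mol.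

Next comes B3LYP/def2-SVP, with the same basis set and the dispersion term left out. This single point gives a 19.2 kcal/mol barrier in electronic energy above the separated molecules at B3LYP/def2-SVP//B3LYP-D3(BJ)/def2-SVP in the gas phase. For the step as a whole, it gives a reaction energy in electronic energy between the separate, relaxed molecules of the two sides at B3LYP/def2-SVP//B3LYP-D3(BJ)/def2-SVP in the gas phase that comes to -53.5 kcal/mol. What is the dispersion term worth at the saddle point? At B3LYP-D3(BJ)/def2-SVP, in electronic energy, the D3(BJ) dispersion term lowers the barrier, counted from the separated molecules, by 7.2 kcal/mol.

The remaining level keeps the dispersion term and changes the basis set: B3LYP-D3(BJ)/6-31G(d). Here the calculation has an 11.6 kcal/mol barrier in electronic energy above the separated molecules at B3LYP-D3(BJ)/6-31G(d)//B3LYP-D3(BJ)/def2-SVP in the gas phase. The step as a whole comes with a reaction energy in electronic energy between the separate, relaxed molecules of the two sides at B3LYP-D3(BJ)/6-31G(d)//B3LYP-D3(BJ)/def2-SVP in the gas phase that comes to -60.2 kcal/mol. And what does the change of basis set do to the barrier? In electronic energy in the gas phase, the change from B3LYP-D3(BJ)/def2-SVP to B3LYP-D3(BJ)/6-31G(d)//B3LYP-D3(BJ)/def2-SVP moves the barrier, counted from the separated molecules, by 0.5 kcal/mol, which counts as about the same. Outside that comparison, ωB97M-V/def2-TZVP, which benchmarks usually find more accurate, gives this step a barrier of 23.2 kcal/mol and a reaction energy of -49.0 kcal/mol on the same geometries.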